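Begin with what you can read off the drawings. In `C[N@H+:8](c1ccc(Cl)cc1)[BH3-:9]`, N8 carries H8, a methyl group, B9 and a 4-chlorophenyl ring. In `COc1ccccc1[N@H+:8](C)[BH3-:9]`, N8 carries H8, a methyl group and B9 again, now with a 2-methoxyphenyl ring. Each meets formaldehyde, `[CH2:1]=[O:5]`, in which C1 is double-bonded to O5. For the 4-chlorophenyl member, the step as drawn is `C[N@H+:8](c1ccc(Cl)cc1)[BH3-:9].[CH2:1]=[O:5]>>C[N:8](c1ccc(Cl)cc1)[BH2:9].[CH3:1][OH:5]`. What must change? H8-O5 and H9-C1 form, H8-N8 and B9-H9 break, and C1-O5 drops to a single bond.

The one change is the ring. It stands directly on N8, a reacting atom that gives up H8 and is bonded to B9. The methoxy group sits ortho on its ring, and the chlorine sits para on the other.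

What would you guess from the structures alone? The forecaster reasoned that the hydride half would lead the transfer. It argued that density pushed from nitrogen into boron should make that hydride more available. A para chlorine should make the ring a poorer source of that density, and a methoxy group should make it a better one. The forecaster thought the ortho position would temper this advantage. The forecaster concluded that the 2-methoxyphenyl member would have the lower barrier by a margin it put a figure on.

Energies are given in electronic energy at ωB97M-V/def2-TZVP//B3LYP-D3(BJ)/def2-SVP in the gas phase and a barrier is counted from the separated molecules, unless something else is named. The blind forecast that the 2-methoxyphenyl member would have the lower barrier does not hold: the barrier in electronic energy above the separated molecules at ωB97M-V/def2-TZVP//B3LYP-D3(BJ)/def2-SVP in the gas phase for the 2-methoxyphenyl member, 4.2 kcal/mol, is higher than that for the 4-chlorophenyl member, 2.6 kcal/mol. On the size of the gap, the blind forecast of 1.5 kcal/mol for the gap by which the 2-methoxyphenyl member would lie below the other, both barriers taken in electronic energy above the separated molecules at ωB97M-V/def2-TZVP//B3LYP-D3(BJ)/def2-SVP in the gas phase, came out 3.1 kcal/mol too large. So what does the change of ring do to the barrier? The barrier in electronic energy above the separated molecules at ωB97M-V/def2-TZVP//B3LYP-D3(BJ)/def2-SVP in the gas phase of the 4-chlorophenyl member lies 1.6 kcal/mol below that of the 2-methoxyphenyl member.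

Now you can look inside each transition state. By bond order is meant the Wiberg bond order in the IAO basis, at B3LYP-D3(BJ)/def2-SVP. The transition state is early in both members. Start at the ring's own atom, with H8-N8. H8-O5 and H8-N8 are about equally far along at the transition state of the 4-chlorophenyl member, and at the transition state of the 2-methoxyphenyl member, H8-O5 and H8-N8 are about equally far along. Next, ask about B9-H9, on the neighbouring atom. At the transition state of the 4-chlorophenyl member, H8-N8 is less advanced than B9-H9, and at the transition state of the 2-methoxyphenyl member, H8-N8 is less advanced than B9-H9. And where H9 arrives, at C1? B9-H9 and H9-C1 are about equally far along at the transition state of the 4-chlorophenyl member, and at the transition state of the 2-methoxyphenyl member, B9-H9 and H9-C1 are about equally far along. Now set the two members side by side. The two members are about the same in the mean share of their change in bond order that the four forming and breaking bonds have made, the share of its change in bond order that H8-O5 has made, the share of its change in bond order that H9-C1 has made, the share of its change in bond order that H8-N8 has made, the share of its change in bond order that B9-H9 has made and the synchronicity, all at the transition state.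

Where does the step end? The reaction energy in electronic energy between the separate, relaxed molecules of the two sides at ωB97M-V/def2-TZVP//B3LYP-D3(BJ)/def2-SVP in the gas phase for the 4-chlorophenyl member, -28.0 kcal/mol, is lower than that for the 2-methoxyphenyl member, -25.0 kcal/mol. Set beside these the other pair of barriers: the barrier in electronic energy above the separated molecules at B3LYP-D3(BJ)/def2-SVP in the gas phase for the 2-methoxyphenyl member, -3.4 kcal/mol, is higher than that for the 4-chlorophenyl member, -5.0 kcal/mol.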